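`CO[C:2]1=[C:8](OC)[C@H:7](OC(F)(F)F)[C:5]1=O`

Two methoxy groups and a trifluoromethoxy group are the substituents of this molecule, and each stands on or next to a reacting atom. C2 and C8 carry one methoxy group each, bound through oxygen, and these two carbons share the double bond of the ring. C7 carries a hydrogen atom and the trifluoromethoxy group; it is the one stereocentre of the structure, and its ring neighbours are C8 and the carbonyl carbon C5. C5 bears no substituent apart from its carbonyl oxygen, and its ring neighbours are C2 and C7. The reactant is `COC1=C(OC)[C@H](OC(F)(F)F)C1=O`. The ring consists of four carbon atoms. All four bonds of this ring change in the reaction, and no new bond forms between atoms that were unconnected. The reaction is `CO[C:2]1=[C:8](OC)[C@H:7](OC(F)(F)F)[C:5]1=O>>CO[C:2](/[C:8](OC)=[CH:7]\OC(F)(F)F)=[C:5]=O`. C5-C7 breaks, and the ring opens between the carbonyl carbon and the carbon that bears the trifluoromethoxy group. C5-C2 rises to a double bond, C8-C7 rises to a double bond, and C2-C8 drops to a single bond. The product, `CO[C:2](=[C:5]=O)/[C:8](=[CH:7]\OC(F)(F)F)OC`, is an open chain and an isomer of the reactant. In it, C5 holds double bonds to both C2 and its oxygen, a cumulated unit at one end of the chain. C2 keeps its methoxy group and stands directly beside C5 in that unit. C8 keeps the second methoxy group and is the inner carbon of the new alkene. C7 is the carbon at the other end of the chain and still carries its hydrogen atom and the trifluoromethoxy group. The stereocentre at C7 is gone, and the alkene is drawn with a defined geometry. No group moves from one atom to another in the reaction. A card of this reaction's class is counted over 35 reactions that we have computed ourselves, each with a path that joins its two ends; each is, as drawn, an electrocyclic ring opening of a cyclobutenone to a vinylketene; all of them have a group bound through O, N, S or Se as their varied group, and have 12 to 16 non-hydrogen atoms in all. The level is ωB97M-V/def2-TZVP//B3LYP-D3(BJ)/def2-SVP in the gas phase, the energies are electronic, and a barrier counts from the minimum at the reactant end of the path. The card's median barrier is 28.8 kcal/mol, and eight of ten of its barriers lie between 22.3 kcal/mol and 35.6 kcal/mol. As an estimate for a member left out, the median of the others has a mean absolute error of 4.4 kcal/mol; for 31% of the members it lies within two kcal/mol. The card's estimate for this reaction, made without it, comes to 28.7 kcal/mol. Computed for this reaction itself, the barrier is 37.9 kcal/mol. Among the card's barriers this one lies over the upper end of the span that holds eight of ten. The estimate came out 9.2 kcal/mol too low, a miss larger than the card's mean error of 4.4 kcal/mol. At the saddle point, C5-C7: between 2.11 Å and 2.20 Å in eight of ten of the card's reactions, 2.15 Å by the card's estimate, 2.28 Å in the calculation. The saddle point is late, judged by how far the bond changes have come.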